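Start with what is drawn, and look at what sits on the reacting atoms of `CC(=O)[CH:1]=[N+:5]=[N-:4].CN(C)[CH:6]=[CH2:7]>>CC(=O)[C@H:1]1[N:5]=[N:4][C@H:6](N(C)C)[CH2:7]1`. The step drawn here, read from left to right, is a 1,3-dipolar cycloaddition of a diazo compound to an alkene.

What does the diazo compound carry? Its carbon C1 bears one hydrogen and an acetyl group, so the carbonyl carbon of that group stands right next to a reacting atom. C1 is double-bonded to N5, N5 is double-bonded to the end nitrogen N4, and the drawing puts a formal positive charge on N5 and a formal negative charge on N4.

And the alkene? C6 bears one hydrogen and a dimethylamino group, whose nitrogen is bonded directly to C6. C7 is the methylene end, with two hydrogens and its double bond to C6. You therefore have one substituent on each partner: the acetyl group on the diazo carbon, and the dimethylamino group on the alkene carbon that is not the methylene end.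

Now, which bonds change? Follow the labels across the arrow. Two bonds form: C1-C7 joins the diazo carbon to the methylene end, and N4-C6 joins the end nitrogen to the carbon that bears the dimethylamino group. C1-N5 drops to a single bond. C7-C6 drops to a single bond. N5-N4 is drawn as a double bond on both sides of the arrow.

What do you get on the right? The product is a neutral five-membered ring with two neighbouring nitrogens in it. Walk round it: C1, N5, N4, C6, C7, and back to C1. The acetyl group stays on C1, the dimethylamino group stays on C6, and C7 is now the ring methylene between them. Each of C1 and C6 keeps its hydrogen, and the drawing gives both a defined configuration.

And the path between the two ends? At its saddle point the reacting atoms C1, N5, N4, C6 and C7 form a ring of five atoms, with the carbonyl of the acetyl group turned s-trans to the C1-N5 bond.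

At B3LYP-D3(BJ)/def2-SVP in the gas phase: electronic energies, counted from the complex of the two partners; a bond's progress is the share made of its change in Wiberg bond order between the path's two ends. 24.9 kcal/mol is the barrier, -13.2 kcal/mol the reaction energy. The saddle point has C1-C7 at 2.12 Å (bond order 0.41) and N4-C6 at 2.36 Å (bond order 0.28). On the mean the two forming bonds have come 36% of their way at the saddle point; the 657 steps of its class computed alike show a median of 34%, eight of ten between 27% and 39%: this step lies inside that span. Of these steps the half with a reaction energy of -23.3 kcal/mol or under has its saddle points at a median of 32%, the other half at 37%: in this class the bonds have come less far at the saddle points of the more downhill steps; this step is of the less downhill half. Three classes computed alike, in the order of their median reaction energies, each with that median and with the median of how far the bonds have come at its saddle points: 165 steps of the kind a Curtius rearrangement: -47.7 kcal/mol, 35%; this step's own class, 657 steps: -23.3 kcal/mol, 34%; 49 steps of the kind a loss of carbon monoxide from a pyrrole-2,3-dione to an imidoylketene: +39.7 kcal/mol, 75%. A next step of this step's class has 7 points to allow for around the class's median: eight of ten or more of its steps keep within that; less far the more downhill that next step is. B3LYP-D3(BJ)/def2-SVP puts this step's reaction energy too high: on the same geometries ωB97M-V/def2-TZVP gives -23.1 kcal/mol. At ωB97M-V/def2-TZVP the median reaction energy for this step's class would be about -31 kcal/mol in place of -23.3 kcal/mol. At ωB97M-V/def2-TZVP the median reaction energy for the Curtius rearrangement would be about -56 kcal/mol in place of -47.7 kcal/mol. At ωB97M-V/def2-TZVP the median reaction energy for the loss of carbon monoxide from a pyrrole-2,3-dione to an imidoylketene would be about +31 kcal/mol in place of +39.7 kcal/mol.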